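`C[CH:4]=[N+:1]=[N-:6].c1coc([C:5]#[CH:8])n1>>C[C@H:4]1[N:1]=[N:6][CH:8]=[C:5]1c1ncco1`

`C[CH:4]=[N+:1]=[N-:6].N#CC[C:5]#[CH:8]>>C[C@@H:4]1[N:1]=[N:6][CH:8]=[C:5]1CC#N`

Taken from left to right as drawn, the one reaction is a 1,3-dipolar cycloaddition of a diazo compound to an alkyne and so is the other.

The diazo compound on the left-hand side is the same in the oxazol-2-yl member and the cyanomethyl member: a carbon C4 bearing a methyl group, joined to N1 and then to the end nitrogen N6, with a plus charge drawn on N1 and a minus charge on N6. Beside it stands a terminal alkyne, C5 triple-bonded to C8, with hydrogen on C8. On the right-hand side of each reaction stands one molecule, a ring of five atoms running C4, N1, N6, C8, C5 and back to C4, with no formal charges drawn. Two new bonds close that ring, the same two in both reactions: C4-C5 forms and N6-C8 forms. No bond is gone. C4-N1, double on the left, drops to a single bond, and C5-C8, triple on the left, is a double bond on the right. The one thing changed is the group on C5. In the oxazol-2-yl member, the oxazole ring carbon that lies between its oxygen and nitrogen is bonded straight to C5. In the cyanomethyl member, a methylene carbon is bonded to C5 and carries the cyano group. Each group stays on C5 from left to right, so it sits on an atom whose bonds change.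

Which member has the lower, that is the more negative, reaction energy is said only for differences above 1.0 kcal/mol; what is compared throughout is the electronic reaction energy at B3LYP-D3(BJ)/def2-SVP; a reaction energy is, for both members, the difference between the separate, relaxed molecules of the two sides, left-hand side subtracted from right-hand side; structures are not part of the comparison: reactants and products are the gas-phase ones in both media.

For the reaction energy in the gas phase the calculation returns -62.4 kcal/mol for the oxazol-2-yl member and -57.7 kcal/mol for the cyanomethyl member; the oxazol-2-yl member's reaction energy is the lower of the two, by 4.7 kcal/mol.

The reaction energies in a conductor-like polarizable continuum model of toluene are -62.5 kcal/mol (the oxazol-2-yl member) and -58.5 kcal/mol (the cyanomethyl member); the two differ by 4.0 kcal/mol, with the oxazol-2-yl member the lower.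

Subtracting the oxazol-2-yl member's reaction energy from the cyanomethyl member's gives the energy of a formal exchange: the cyanomethyl member's reaction forwards, the oxazol-2-yl member's backwards.

Putting the conductor-like model of toluene in place of the gas phase shifts the oxazol-2-yl member's reaction energy by -0.1 kcal/mol and the cyanomethyl member's by -0.8 kcal/mol; that takes the difference from +4.7 kcal/mol to +4.0 kcal/mol: a change of 0.7 kcal/mol.

For 329 pairs from 315 reactions of the class, one reaction energy shifts by 0.5 kcal/mol and a pair's difference by 0.3 kcal/mol (median sizes); in eight pairs out of ten the difference changes by 0.8 kcal/mol at most; of 261 pairs with a lower member in the gas phase, that member is still the lower in the conductor-like model of toluene in 241, the other one in none, and the call is too close in 20; this pair is part of that count.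

If the pair is a new one of this class, the difference in the gas phase is kept as the estimate in the conductor-like model of toluene, with 0.8 kcal/mol either way covering eight cases out of ten; the ranking is kept in 241 of 261 ranked pairs; the 0.3 kcal/mol of a difference compares with 0.5 kcal/mol for a reaction energy on its own: larger, though not double; the 0.8 kcal/mol reflects how the differences scatter, not how accurate the continuum model is.

This pair's own difference changes by 0.7 kcal/mol between the two settings, within the rule's 0.8 kcal/mol; the ranking is the same both times: the oxazol-2-yl member lies lower in the gas phase and in the conductor-like model of toluene.

How often such an estimate holds was counted on some computed cases of the class; for further cases it may hold less often.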